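`C[C:10](C)=[CH2:5].Clc1ccc([C:4](=[O:1])[O:9][OH:7])cc1`

One position varies: the group on C4. I try four groups there: 4-chlorophenyl, pentafluorophenyl, 3-nitrophenyl and 3-cyanophenyl. I write out the reaction for the 4-chlorophenyl member: `C[C:10](C)=[CH2:5].Clc1ccc([C:4](=[O:1])[O:9][OH:7])cc1>>C[C:10]1(C)[CH2:5][O:7]1.Clc1ccc([C:4]([OH:1])=[O:9])cc1`. The alkene `[CH2:5]=[C:10](C)C` stays the same in every member. Now I read the bonds off the labels. C5-O7 and C10-O7 form. H7-O1 forms. O7-H7 and O7-O9 break. That is three bonds formed and two broken, in every member. O9-C4 rises to a double bond. C4-O1 drops to a single bond. C5-C10 drops to a single bond. O7 goes over to the alkene carbons, and H7 moves across to O1. The product `CC1(C)CO1` holds a three-membered ring.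

Now I look at what differs. The other three peroxy acids are `[O:1]=[C:4]([O:9][OH:7])c1c(F)c(F)c(F)c(F)c1F`, `[O:1]=[C:4]([O:9][OH:7])c1cccc([N+](=O)[O-])c1` and `N#Cc1cccc([C:4](=[O:1])[O:9][OH:7])c1`. Each group is a six-membered carbon ring, bonded to C4 through one ring carbon. The variation lies on that ring, outside the reacting atoms. In the 4-chlorophenyl member, the chlorine stands para to that ring carbon. The nitro and cyano groups both stand meta to it. I treat those two members as a pair. The pentafluorophenyl ring carries fluorine on all five remaining ring carbons, two of them ortho to that ring carbon.

Two questions are open. How high is the barrier in each member? Which other quantity moves along with it?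

Energies are given in electronic energy at ωB97M-V/def2-TZVP//B3LYP-D3(BJ)/def2-SVP in the gas phase and a barrier is counted from the separated molecules, unless something else is named. I set 4-chlorophenyl beside pentafluorophenyl. In the calculation, the barrier in electronic energy above the separated molecules at ωB97M-V/def2-TZVP//B3LYP-D3(BJ)/def2-SVP in the gas phase for the pentafluorophenyl member, 17.3 kcal/mol, is lower than that for the 4-chlorophenyl member, 19.8 kcal/mol. Now the meta pair: the barrier in electronic energy above the separated molecules at ωB97M-V/def2-TZVP//B3LYP-D3(BJ)/def2-SVP in the gas phase for the 3-nitrophenyl member, 18.3 kcal/mol, and that for the 3-cyanophenyl member, 18.4 kcal/mol, are about the same. Over the four members I note a range of 2.5 kcal/mol between the lowest and the highest value of the barrier in electronic energy above the separated molecules at ωB97M-V/def2-TZVP//B3LYP-D3(BJ)/def2-SVP in the gas phase in the series.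

Does the reaction energy move along with the barrier? I put the four values in a line. In rising order of the reaction energy in electronic energy between the separate, relaxed molecules of the two sides at ωB97M-V/def2-TZVP//B3LYP-D3(BJ)/def2-SVP in the gas phase: the 3-nitrophenyl member, -52.7 kcal/mol, and the 3-cyanophenyl member, -52.6 kcal/mol, and the pentafluorophenyl member, -52.5 kcal/mol, and the 4-chlorophenyl member, -52.0 kcal/mol, about the same.

I move on to the saddle point. Bond orders are Wiberg bond orders in the IAO basis, at B3LYP-D3(BJ)/def2-SVP. The transition state is early in all four members.

How far has the hydrogen transfer come? I take H7-O1 in each member. H7-O1 has made 14% of its change in bond order at the transition state of the 4-chlorophenyl member, and H7-O1 has made 17% of its change in bond order at the transition state of the pentafluorophenyl member. For the meta pair, H7-O1 has made 13% of its change in bond order at the transition state of the 3-nitrophenyl member, and H7-O1 has made 13% of its change in bond order at the transition state of the 3-cyanophenyl member.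

I want the same bond as a distance. The optimised structures have an H7-O1 distance of 1.64 Å at the transition state of the 4-chlorophenyl member and an H7-O1 distance of 1.70 Å at the transition state of the pentafluorophenyl member. The meta pair has an H7-O1 distance of 1.67 Å at the transition state of the 3-nitrophenyl member and an H7-O1 distance of 1.67 Å at the transition state of the 3-cyanophenyl member.

O7-O9 is the bond I take up now. O7-O9 has made 46% of its change in bond order at the transition state of the 4-chlorophenyl member, and O7-O9 has made 45% of its change in bond order at the transition state of the pentafluorophenyl member. In the meta pair, O7-O9 has made 44% of its change in bond order at the transition state of the 3-nitrophenyl member, and O7-O9 has made 45% of its change in bond order at the transition state of the 3-cyanophenyl member.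

What stands out inside a single member? I start with O7 and its two carbons. C5-O7 at the transition state of the 4-chlorophenyl member, 2.07 Å, is shorter than C10-O7, 2.16 Å. I stay with that member for the two bonds at O7 that break. O7-O9 is further along than O7-H7 at the transition state of the 4-chlorophenyl member. Last I turn to the fluorinated ring. At the transition state of the pentafluorophenyl member, O7-O9 is further along than H7-O1.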